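`COC(=O)c1cc[c:3]([O:9]/[C:7](C(F)(F)F)=[N:4]/C)cc1`

C3-N4 has to be made and C3-O9 has to be broken, and you can read both off the reaction as drawn: `COC(=O)c1cc[c:3]([O:9]/[C:7](C(F)(F)F)=[N:4]/C)cc1>>COC(=O)c1cc[c:3]([N:4](C)[C:7](C(F)(F)F)=[O:9])cc1`. The step drawn here, read from left to right, is a Chapman rearrangement.

Start on the left. What is this molecule? It is an aryl imidate, and its centre is C7. That carbon has three neighbours: O9 by a single bond, N4 by a double bond, and the carbon of a trifluoromethyl group. N4 carries a methyl group beside its double bond to C7. O9 links C7 to C3, a carbon of a benzene ring. So what sits at C3? It has O9, its two ring neighbours, and no hydrogen. At the ring position para to C3 stands a methyl ester group. You will find no formal charge on any atom, on either side of the arrow.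

Now, what has to change? Look at C3 and you see two of the changes: C3-N4 forms and C3-O9 breaks. Look at C7 and you see the other two: O9-C7 rises to a double bond and C7-N4 drops to a single bond. The four reacting atoms are all in one molecule, and one molecule stands on the right, an isomer of the one on the left.

What is new in that product? It is a tertiary amide. N4 now bears three carbons: the ring carbon C3, the carbonyl carbon C7 and its methyl group. C7 bears O9 as its carbonyl oxygen, and O9 has no bond to the ring. The methyl ester group and the trifluoromethyl group are drawn the same on both sides.

B3LYP-D3(BJ)/def2-SVP for energies, geometries and harmonic frequencies alike, an ideal gas at 298.15 K and 1 atm; in this class one molecule passes through the saddle point, and barriers count from the reactant at its lowest located minimum. Added here are the changes in zero-point energy and thermal enthalpy and the entropy term, which is minus the temperature times the change in entropy. 41.9 kcal/mol in electronic energy, 39.9 kcal/mol in free energy: a correction of -2.0 kcal/mol. By itself the entropy term is -0.2 kcal/mol: on one molecule's way to the saddle point, translation and nearly all rotation stay as they were. Over 127 counted reactions of the class: a median of -1.0 kcal/mol, -1.7 kcal/mol to -0.5 kcal/mol for four in five; here it lies under that range. For a further reaction of the class: its electronic barrier less 1.0 kcal/mol, margin 0.7 kcal/mol: enough in at least four of five counted reactions. 41.9 kcal/mol less 1.0 kcal/mol leaves 40.9 kcal/mol; computed: 39.9 kcal/mol; the gap, 1.0 kcal/mol, lies outside the margin.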